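Begin with me at the reactant end of the path, before any bond has started to change: the step you are looking at is `O=[C:8]([N:6]=[N+:4]=[N-:5])[CH2:3]COc1ccccc1>>[N:5]#[N:4].O=[C:8]=[N:6][CH2:3]COc1ccccc1`. The step drawn here, read from left to right, is a Curtius rearrangement.

What do you have on the left? One molecule, `O=[C:8]([N:6]=[N+:4]=[N-:5])[CH2:3]COc1ccccc1`, an acyl azide. Read it from the carbonyl end. C8 carries a doubly bonded oxygen and has two further neighbours, C3 on one side and N6 on the other. N6 opens a chain of three nitrogens, N6, N4 and N5, drawn with double bonds between them. N4 carries the formal positive charge and N5 the formal negative charge.

What sits on or next to the reacting atoms? C3 is a methylene carbon: it has two hydrogens, C8, and one further methylene carbon. That second methylene carbon bears an oxygen, and the oxygen bears a phenyl ring. So a phenoxy group stands on the carbon next to C3, and no labelled atom carries it directly. C8 and N6 have no hydrogen.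

And on the right? Two molecules: `[N:5]#[N:4]`, which is dinitrogen, made of N4 and N5, and `O=[C:8]=[N:6][CH2:3]COc1ccccc1`, an isocyanate. The phenoxy end of the chain is drawn the same on both sides, but C3 is now bonded to N6 and no longer to C8.

Which bonds change? Go through them by label. C3-N6 is the new bond. C3-C8 breaks, and N6-N4 breaks, so two bonds are lost and one is made. C8-N6 rises to a double bond, which leaves C8 with two double bonds, one to its oxygen and one to N6. N4-N5 rises to a triple bond, and the formal charges on N4 and N5 are gone. The carbon-oxygen double bond at C8 is drawn the same on both sides.

What do you keep your eye on along the path, then? Three bonds: C3-N6, which forms, and C3-C8 and N6-N4, which break, all in the same step.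

Counted from the minimum at the reactant end of the path, the energies are electronic, at B3LYP-D3(BJ)/def2-SVP in the gas phase; how far a bond has come is measured by the share made of its change in Wiberg bond order from end to end of the path. This step's barrier is 35.6 kcal/mol and its reaction energy -45.2 kcal/mol. At the saddle point C3-N6 measures 2.18 Å (bond order 0.17), C3-C8 measures 1.59 Å (bond order 0.78) and N6-N4 measures 1.83 Å (bond order 0.45). The 165 steps of its class, computed alike, have a median of 35% for how far the three forming and breaking bonds have come at the saddle point, and eight of ten lie between 33% and 36%; here it is 35% on the mean: this step lies at that median. Up to a reaction energy of -47.7 kcal/mol, their median, these steps make up the more downhill half, with saddle points at a median of 35%; the other half at 35%: within a point of each other: in this class the two halves do not part; this step is of the less downhill half. Beside two other classes computed alike, from the most downhill on, each with its median reaction energy and the median of how far the bonds have come at its saddle points: this step's own class, 165 steps: -47.7 kcal/mol, 35%; 90 steps of the kind a [3,3]-sigmatropic rearrangement of an allylic imidate to an amide (the Overman type): -19.1 kcal/mol, 45%; 44 steps of the kind a loss of carbon dioxide from a 1,3,4-oxathiazol-2-one to a nitrile sulfide: +8.6 kcal/mol, 62%. A next step of this step's class has 2 points to allow for around the class's median: eight of ten or more of its steps keep within that. On the same geometries the more reliable ωB97M-V/def2-TZVP gives this step a barrier of 27.2 kcal/mol and a reaction energy of -52.9 kcal/mol. At ωB97M-V/def2-TZVP the median reaction energy for this step's class would be about -56 kcal/mol in place of -47.7 kcal/mol. At ωB97M-V/def2-TZVP the median reaction energy for the loss of carbon dioxide from a 1,3,4-oxathiazol-2-one to a nitrile sulfide would be about +18 kcal/mol in place of +8.6 kcal/mol.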